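A: On seeing `CCS[C@H]1C[C@H:2]2[CH:4]=[N:6][C@@H:9]1[N:5]=[N:3]2>>CCS[C@H]1C[CH:2]=[CH:4][N:6]=[CH:9]1.[N:3]#[N:5]`, the forecaster pictured a bridge of two nitrogens leaving as dinitrogen.

B: What does the step amount to as drawn?

A: As drawn, from left to right, this step is a retro-Diels-Alder loss of dinitrogen from the bridged adduct of an azine and an alkene or allene.

B: Then walk me through the atoms of the reactant, `CCS[C@H]1C[C@H:2]2[CH:4]=[N:6][C@@H:9]1[N:5]=[N:3]2`.

A: C2 and C9 are the bridgeheads, and three bridges join them. N3 and N5, linked by a double bond, make up one bridge: C2 holds N3 and C9 holds N5. C4 and N6, also linked by a double bond, make up the second, with C4 on C2 and N6 on C9. The third is a methylene group on C2 and a ring carbon on C9, and that ring carbon bears the ethyl sulfide group.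

B: Which bonds must change to reach the products?

A: C2-N3 breaks and N5-C9 breaks, which frees `[N:3]#[N:5]`, where N3-N5 rises to a triple bond. In the ring left behind, `CCS[C@@H]1[CH:9]=[N:6][CH:4]=[CH:2]C1`, C2-C4 rises to a double bond, C9-N6 rises to a double bond and N6-C4 drops to a single bond.

B: What barrier did that suggest to someone holding only these drawings?

A: The forecaster reasoned that the great stability of dinitrogen should make the loss accessible. It thought the driving force would be weaker here than where an aromatic ring forms. The forecaster concluded that the barrier should lie toward the high side.

B: Were the two breaking bonds expected to behave alike?

A: The forecaster argued that they would differ. It reasoned that N6 and the sulfide-bearing carbon should support partial positive or radical character at C9 better than the neighbours of C2 could. The forecaster concluded that N5-C9 should be further along in breaking than C2-N3.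

B: And how would the transition state look?

A: Both bonds should be stretched and still far from cleaved, with N5-C9 the longer. The forecaster judged the transition state to be central.

B: Now the calculation, beginning with the bond from C2 to N3. What do the geometries show?

A: The optimised structures have C2-N3 at 1.52 Å at the reactant end of the path and C2-N3 at 1.84 Å at the transition state. The forecast of 2.05 Å for C2-N3 was 0.21 Å too long.

B: And the bond on the C9 side of the bridge?

A: Here the calculation has N5-C9 at 1.51 Å at the reactant end of the path and N5-C9 at 1.79 Å at the transition state. The forecast of 2.20 Å for N5-C9 was 0.41 Å too long.

B: Set the two side by side at the saddle point.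

A: C2-N3 at the transition state, 1.84 Å, is longer than N5-C9, 1.79 Å.

B: Lengths tell one thing. What about the bonding?

A: Two quantities come next, and the charges are IAO charges and the bond orders are of Wiberg's kind, in the IAO basis, at B3LYP-D3(BJ)/def2-SVP.

B: Begin with the bridge.

A: The two links from the bridge to the carbons show a C2-N3 bond order of 0.57 at the transition state and an N5-C9 bond order of 0.59.

B: And the bonds that end up double or triple?

A: The dinitrogen unit shows an N3-N5 bond order of 2.32. Around the ring stand a C2-C4 bond order of 1.25, a C9-N6 bond order of 1.26 and an N6-C4 bond order of 1.58.

B: What do the two bridge nitrogens carry?

A: One of them is N3 with a charge of -0.10 e at the reactant end of the path, and then N3 with a charge of -0.06 e at the transition state. Its neighbour in the bridge is N5 with a charge of -0.11 e at the reactant end of the path, and then N5 with a charge of -0.07 e at the transition state.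

B: How far have the two breaking bonds travelled?

A: C2-N3 has made 39% of its change in bond order, and N5-C9 has made 36% of its change in bond order. On average the two breaking bonds stand at 37% of their change in bond order. The blind forecast that the transition state would be central does not hold: this is an early transition state.

B: What motion belongs to this saddle point?

A: The structure has a single imaginary frequency of 508i cm-1. Of the stretching of the two breaking bonds in the imaginary mode, C2-N3 makes up 56%, and of the stretching of the two breaking bonds in the imaginary mode, N5-C9 makes up 44%. C2-N3 and N5-C9 are about equally far along at the transition state, and the path runs in one stage.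

B: That leaves the energies. On what ground do they stand?

A: Unless something else is named, an energy here is a free energy (low modes after Grimme, 1 atm) at ωB97M-V/def2-TZVP on geometries from B3LYP-D3(BJ)/def2-SVP in the gas phase and a barrier is counted from the reactant at its lowest located minimum.

B: What lies between the two ends of the step?

A: The step as a whole comes to a -51.1 kcal/mol reaction energy at ωB97M-V/def2-TZVP//B3LYP-D3(BJ)/def2-SVP in the gas phase, in free energy (low modes after Grimme, 1 atm), between the separate, relaxed molecules of the two sides.

B: And the height of the pass on the way there?

A: The calculation gives a 7.9 kcal/mol barrier at ωB97M-V/def2-TZVP//B3LYP-D3(BJ)/def2-SVP in the gas phase, in free energy (low modes after Grimme, 1 atm), above the reactant at its lowest located minimum. The blind forecast of 27.0 kcal/mol for the barrier in free energy (low modes after Grimme, 1 atm) above the reactant at its lowest located minimum at ωB97M-V/def2-TZVP//B3LYP-D3(BJ)/def2-SVP in the gas phase was 19.1 kcal/mol too high.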